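Which bonds have to be made and which broken in `COC(=O)[C@H]1[C@H](S(C)(=O)=O)[C@H:7]2[CH:8]=[N:1][C@@H:9]1[N:3]=[N:2]2>>COC(=O)[C@H]1[C@H](S(C)(=O)=O)[CH:7]=[CH:8][N:1]=[CH:9]1.[N:2]#[N:3]`?

C7-N2 and N3-C9 have to break. As drawn, from left to right, this step is a retro-Diels-Alder loss of dinitrogen from the bridged adduct of an azine and an alkene or allene. No bond forms between atoms that stand unbonded on the left; the remaining changes are changes of bond order among atoms already joined. On the left stands one molecule, a bicycle with two bridgehead carbons, C7 and C9, and three bridges of two atoms each. Each of the two breaking bonds joins a bridgehead carbon to a nitrogen of the same bridge: N2 sits on C7, N3 sits on C9, and N2-N3 is a double bond. The second bridge is C8 and N1, joined by a double bond, with C8 on C7 and N1 on C9. The third bridge is two saturated carbons: the one on C9 bears the methyl ester group, and the one on C7 bears the methylsulfonyl group. C7 and C9 each carry one hydrogen. On the right stand two molecules. One is dinitrogen, `[N:2]#[N:3]`, made of N2 and N3, and its N2-N3 bond is triple. The other, `COC(=O)[C@@H]1[CH:9]=[N:1][CH:8]=[CH:7][C@H]1S(C)(=O)=O`, is a six-membered ring holding one nitrogen. In that ring C7-C8 rises to a double bond, C9-N1 rises to a double bond, and N1-C8 drops to a single bond.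

Both reaction energies are differences between the separate, relaxed molecules of the two sides, product side less reactant side; energies, geometries and harmonic frequencies alike come from B3LYP-D3(BJ)/def2-SVP, gas phase; in this class one molecule becomes two. The correction of this step is -4.3 kcal/mol: its reaction energy is -33.2 kcal/mol in electronic energy and -37.5 kcal/mol with zero-point energy. Zero-point energy is what vibrations hold even at absolute zero; two molecules made from one have fewer vibrations together than the one had. Taking every class together, over 8,144 computed steps in which one molecule becomes two, none larger than 24 non-hydrogen atoms, the correction has a median of -3.8 kcal/mol, and four in five lie between -5.0 kcal/mol and -2.4 kcal/mol; for any such step of a class not counted here: take 3.8 kcal/mol off its electronic reaction energy; margin 1.4 kcal/mol. The 538 steps counted for this class have their median correction at -4.1 kcal/mol, and four in five of the corrections lie between -4.4 kcal/mol and -3.8 kcal/mol; this step lies inside that range. To estimate the reaction energy with zero-point energy of a further step of this class, take 4.1 kcal/mol off its electronic reaction energy and allow 0.3 kcal/mol, that range's farthest reach from its median; a margin here is on the correction alone, not on the reaction energy's own accuracy. For this step the count of molecules alone leads to -37.0 kcal/mol, the calculation to -37.5 kcal/mol: a gap of 0.5 kcal/mol, inside the count's margin of 1.4 kcal/mol. The class's rule yields -33.2 kcal/mol less 4.1 kcal/mol, that is -37.3 kcal/mol, and leaves 0.2 kcal/mol to the computed -37.5 kcal/mol: inside the class's margin of 0.3 kcal/mol; of the two the class's rule lands nearer.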